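Notes to self on this fork. Start with the azide, `O=S(=O)(c1ccccc1)[N:6]=[N+:8]=[N-:3]`: the phenylsulfonyl group sits on N6, N8 stands in the middle of the chain, and N3 is the bare end. The alkene is `C/[CH:9]=[CH:5]\CC#N`: C9 carries a methyl group, C5 carries a cyanomethyl group, and the two groups are drawn cis across the double bond. Either end of the azide can bond to either alkene carbon, so there are two ways to close the ring.

Path 1 is `O=S(=O)(c1ccccc1)[N:6]=[N+:8]=[N-:3].C/[CH:9]=[CH:5]\CC#N>>C[C@H:9]1[N:6](S(=O)(=O)c2ccccc2)[N:8]=[N:3][C@H:5]1CC#N`. Here N6-C9 and N3-C5 form, and the nitrogen with the sulfonyl group ends up on the carbon with the methyl group. Path 2 is `O=S(=O)(c1ccccc1)[N:6]=[N+:8]=[N-:3].C/[CH:9]=[CH:5]\CC#N>>C[C@@H:9]1[N:3]=[N:8][N:6](S(=O)(=O)c2ccccc2)[C@@H:5]1CC#N`. Here N6-C5 and N3-C9 form, and the same nitrogen ends up on the carbon with the cyanomethyl group. Both products have a five-membered ring of three nitrogens and two carbons. In both paths the alkene bond between C5 and C9 drops to a single bond, and N6-N8 drops to a single bond as well. At each transition state the reacting atoms form a ring of five atoms.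

What to guess from the drawings alone? The forecaster mistakenly reasoned that the sulfonyl group would make N6 the electrophilic end of the azide and N3 the nucleophilic one; in fact the substituted nitrogen is the nucleophilic end and the bare nitrogen the electrophilic one. It reasoned that the methyl group on C9 would push electron density toward C5. The forecaster thought that the pull of the cyanomethyl group would be weak through its methylene. The forecaster expected that C5 would act as the nucleophilic carbon and that C9 would tolerate positive character. The forecaster argued that N6 with its sulfonyl group should also sit best beside the small methyl group. The forecaster judged that the alkene bias would be mild and that the two barriers would lie close, with path 1 below path 2.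

Unless something else is named, an energy here is an electronic energy at ωB97M-V/def2-TZVP on geometries from B3LYP-D3(BJ)/def2-SVP in the gas phase, and a barrier is counted from the separated molecules. On the ordering of the two paths, the blind forecast that path 1 would have the lower barrier holds: the barrier in electronic energy above the separated molecules at ωB97M-V/def2-TZVP//B3LYP-D3(BJ)/def2-SVP in the gas phase on path 2, 18.2 kcal/mol, is higher than that on path 1, 17.1 kcal/mol. The blind forecast of 1.5 kcal/mol for the gap by which path 1 would lie below the other, both barriers taken in electronic energy above the separated molecules at ωB97M-V/def2-TZVP//B3LYP-D3(BJ)/def2-SVP in the gas phase, came out 0.4 kcal/mol too large, which counts as a hit. Set path against path, the barrier in electronic energy above the separated molecules at ωB97M-V/def2-TZVP//B3LYP-D3(BJ)/def2-SVP in the gas phase of path 1 lies 1.1 kcal/mol below that of path 2, and path 1 is favoured over path 2, of the paths computed.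

Now the saddle points, starting with the two new bonds in each. In the optimised structures, N6-C9 at the transition state of path 1, 2.18 Å, is longer than N3-C5, 2.12 Å, while N6-C5 at the transition state of path 2, 2.16 Å, is longer than N3-C9, 2.12 Å. For how far each bond has come, keep in mind that bond orders are Wiberg bond orders in the IAO basis, at B3LYP-D3(BJ)/def2-SVP. Going by those orders, N6-C9 has covered 31% of the way to its product bond order at the transition state of path 1, and N3-C5 has covered 38% of the way to its product bond order. Over on the rival saddle point, N6-C5 has covered 30% of the way to its product bond order at the transition state of path 2, and N3-C9 has covered 38% of the way to its product bond order. Placing both saddle points along their paths, the transition state is early in both paths.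

On the product side, the reaction energy in electronic energy between the separate, relaxed molecules of the two sides at ωB97M-V/def2-TZVP//B3LYP-D3(BJ)/def2-SVP in the gas phase on path 2, -31.9 kcal/mol, and that on path 1, -31.2 kcal/mol, are about the same. One last pair of numbers to keep beside these: the barrier in electronic energy above the separated molecules at B3LYP-D3(BJ)/def2-SVP in the gas phase on path 2, 9.9 kcal/mol, and that on path 1, 9.2 kcal/mol, are about the same.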